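Notes to self on the four-centre exchange between an amidine and an imidate. What the forecaster could see: the two drawn reactants, the two drawn products, the list of bonds that change, and the method and medium. What it could not see: any energy, length, bond order or charge from the calculation.

The structures, for my own orientation. The whole step is `[H]/N=[CH:2]/[O:8]C.[H]/N=[CH:6]/N>>C[OH:8].[H]/N=[CH:2]/[C:6](N)=N\[H]`. To fix the names, partner A is `[H]/N=[CH:6]/N`, which bears H6 and C6, and partner B is `[H]/N=[CH:2]/[O:8]C`, which bears C2 and O8. C6 carries an amino group, an imine nitrogen and H6. C2 carries an imine nitrogen, a hydrogen of its own and the methoxy oxygen O8. Two bonds form: C2-C6 is the new bond between the carbons, and O8-H6 is the new bond that completes methanol. Two bonds break: C6-H6 is lost on the amidine side and C2-O8 is lost on the imidate side. The products are `C[OH:8]` and `[H]/N=[CH:2]/[C:6](N)=N\[H]`. The reacting atoms C2, O8, H6 and C6 form a ring of four atoms at the transition state.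

Now the forecast, retold. The forecaster reasoned that a ring this small would be cramped and that the orbitals would be poorly placed for making and breaking bonds at once. It reasoned that the migrating hydrogen would want a nearly linear seat between its two heavy neighbours, and that the small ring could not offer one. The forecaster thought the substituents would help a little: the two nitrogens on C6 should make its hydrogen somewhat hydridic, the imine nitrogen on C2 should take up density as the oxygen leaves, and methoxy should be a decent leaving group. The forecaster judged that the penalty of the four-centre arrangement would still decide the height of the barrier, and its barrier guess followed from that. On the overall energy it expected something close to thermoneutral, since the product should gain conjugation across the new carbon-carbon bond. From that balance the forecaster inferred that the transition state would be central. It pictured the carbon-oxygen bond as stretched beyond a single bond yet still unbroken, and it expected the new oxygen-hydrogen bond to be still long, with the hydrogen roughly midway between its two partners.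

On to the calculation, geometry to begin with. For the leaving group, the starting point is C2-O8 at 1.33 Å at the reactant end of the path. The optimised saddle point has C2-O8 at 1.61 Å at the transition state. On that length, the forecast of 1.95 Å for C2-O8 is 0.34 Å longer than the calculated value. The hydrogen comes next: the same structure shows O8-H6 at 1.12 Å, against O8-H6 at 0.97 Å at the product end of the path. The blind forecast of 1.35 Å for O8-H6 at the transition state is 0.23 Å longer than the calculated value. For completeness, the remaining two distances are C2-C6 at 2.06 Å and C6-H6 at 1.52 Å.

How far has each bond come? A convention before the answer: charges are IAO charges and bond orders are Wiberg bond orders in the IAO basis. For the two bonds to hydrogen, C6-H6 has covered 71% of the way to its product bond order at the transition state, and O8-H6 has covered 59% of the way to its product bond order. For the two bonds at C2, C2-O8 has covered 42% of the way to its product bond order, and C2-C6 has covered 38% of the way to its product bond order. Over the whole set, the four forming and breaking bonds have made 53% of their change in bond order on average. As to where the saddle point lies between the two sides, the blind forecast that the transition state would be central holds: this is a central transition state.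

Energies at the end. The convention: what follows is electronic energy at B3LYP-D3(BJ)/def2-SVP in the gas phase wherever nothing else is named, with each barrier counted from the separated molecules. Splitting the climb between the two molecules, the calculation finds 40.8 kcal/mol of electronic energy to distort partner A into its transition-state shape at B3LYP-D3(BJ)/def2-SVP in the gas phase. The other side needs 30.5 kcal/mol of electronic energy to distort partner B into its transition-state shape at B3LYP-D3(BJ)/def2-SVP in the gas phase. Between the two bent fragments there is an electronic interaction energy of 6.4 kcal/mol between the two distorted partners at the transition state at B3LYP-D3(BJ)/def2-SVP in the gas phase. Across the whole step the computed balance is a 4.8 kcal/mol reaction energy in electronic energy between the separate, relaxed molecules of the two sides at B3LYP-D3(BJ)/def2-SVP in the gas phase. A check with a second functional on the same geometries gives a barrier in electronic energy above the separated molecules at M06-2X/def2-TZVP//B3LYP-D3(BJ)/def2-SVP in the gas phase that comes to 83.0 kcal/mol. At the level of the geometry itself the step has a barrier in electronic energy above the separated molecules at B3LYP-D3(BJ)/def2-SVP in the gas phase that comes to 77.8 kcal/mol. Set against that number, the blind forecast of 52.0 kcal/mol for the barrier in electronic energy above the separated molecules at B3LYP-D3(BJ)/def2-SVP in the gas phase lies 25.8 kcal/mol under the calculated value.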